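`C[c:7]1c(=O)o[cH:9][cH:2][cH:1]1.CS[C:4]#[CH:6]`

What changes in this reaction when the methylthio group on the triple bond is exchanged for a trifluoromethyl group?

The single change sits on C4, which carries a methylthio group in one member and a trifluoromethyl group in the other. Start with the drawing of the methylthio member, `C[c:7]1c(=O)o[cH:9][cH:2][cH:1]1.CS[C:4]#[CH:6]>>CS[C:4]1=[CH:6][C@@:7]2(C)C(=O)O[C@@H:9]1[CH:2]=[CH:1]2`, and set beside it the trifluoromethyl member, `C[c:7]1c(=O)o[cH:9][cH:2][cH:1]1.FC(F)(F)[C:4]#[CH:6]>>C[C@:7]12C(=O)O[C@H:9]([CH:2]=[CH:1]1)[C:4](C(F)(F)F)=[CH:6]2`. The partner `C[c:7]1[cH:1][cH:2][cH:9]oc1=O` appears in both, a six-membered ring with a methyl group on C7. C4 and C6 are the two carbons of the triple bond. Two bonds form: C7-C6 and C9-C4. The varied group stands directly on an atom that gains a bond, while C6 carries hydrogen and lies next to that atom. Inside the ring, C1-C2 rises to a double bond, and C7-C1 and C2-C9 each drop to a single bond; in the alkyne, C4-C6 drops from a triple to a double bond.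

That leaves three questions. What does the exchange do to the barrier? Does it touch C9-C4, the bond at the substituted carbon, or does it reach C7-C6 as well? And what charge do the two carbons of the triple bond carry at the transition state?

Take the barrier. What follows is electronic energy at ωB97M-V/def2-TZVP on geometries from B3LYP-D3(BJ)/def2-SVP in the gas phase wherever nothing else is named, with each barrier counted from the separated molecules. In the calculation, from the trifluoromethyl member to the methylthio member the barrier in electronic energy above the separated molecules at ωB97M-V/def2-TZVP//B3LYP-D3(BJ)/def2-SVP in the gas phase goes up by 1.9 kcal/mol, from 18.5 kcal/mol to 20.4 kcal/mol. Beside that stands a second pair of barriers: the barrier in electronic energy above the separated molecules at B3LYP-D3(BJ)/def2-SVP in the gas phase for the trifluoromethyl member, 14.4 kcal/mol, is lower than that for the methylthio member, 16.3 kcal/mol.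

Now look inside each saddle point. Charges are IAO charges and bond orders are Wiberg bond orders in the IAO basis, at B3LYP-D3(BJ)/def2-SVP. The transition state is early in both members. Begin with the trifluoromethyl member and the bond at its substituted carbon: at the transition state of the trifluoromethyl member, C9-C4 and C7-C6 are about equally far along. Turn to the methylthio member, and C7-C6 and C9-C4 are about equally far along at the transition state of the methylthio member. Across the pair, the two members are about the same in the share of its change in bond order that C7-C6 has made, the share of its change in bond order that C9-C4 has made, the charge on C7 and the charge on C9, all at the transition state.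

That leaves the two carbons of the triple bond. At the substituted carbon, the charge on C4 at the transition state of the methylthio member, -0.21 e, is more negative than that at the transition state of the trifluoromethyl member, -0.11 e. At its neighbour, the charge on C6 at the transition state of the trifluoromethyl member, -0.15 e, is more positive than that at the transition state of the methylthio member, -0.24 e.

The step ends in the bridged product, `CSC1=C[C@]2(C)C=C[C@H]1OC2=O` for the methylthio member and `C[C@@]12C=C[C@@H](OC1=O)C(C(F)(F)F)=C2` for the trifluoromethyl member. Over the whole step, the reaction energy in electronic energy between the separate, relaxed molecules of the two sides at ωB97M-V/def2-TZVP//B3LYP-D3(BJ)/def2-SVP in the gas phase for the methylthio member, -40.3 kcal/mol, is higher than that for the trifluoromethyl member, -45.0 kcal/mol.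

Return to C6: does its charge at the transition state go along with the barrier in this pair?

In this pair the lower barrier in electronic energy above the separated molecules at ωB97M-V/def2-TZVP//B3LYP-D3(BJ)/def2-SVP in the gas phase goes with the less negative charge on C6 at the transition state.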